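Which bonds change in the step `C=C/C=C/[c:8]1o[cH:9][cH:2][cH:5]1.CO/[CH:3]=[CH:4]/C#N>>C=C/C=C/[C@@:8]12O[C@@H:9]([CH:2]=[CH:5]1)[C@H:3](OC)[C@H:4]2C#N`, in what sequence, and what energy does the step cost?

C8-C4 and C9-C3 are the two new bonds that form. In the same step, C4-C3 drops to a single bond, C8-C5 and C2-C9 each drop to a single bond, and C5-C2 rises to a double bond. The step drawn here, read from left to right, is a Diels-Alder reaction. Partner A is `C=C/C=C/[c:8]1[cH:5][cH:2][cH:9]o1`, which bears C2, C5, C8 and C9, and partner B is `CO/[CH:3]=[CH:4]/C#N`, which bears C3 and C4.

The ring oxygen links C8 and C9 on both sides of the arrow. C8 carries the open chain with its two double bonds, while C9 carries a hydrogen. On the other partner, C3 carries the methoxy group and C4 carries the cyano group. Each new bond therefore joins a differently substituted pair of carbons.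

How long are the two new bonds at the transition state? There the reacting atoms form a ring of six atoms, and the arrangement is endo, with the cyano group as the reference. The optimised structure shows 2.37 Å for C8-C4 and 1.81 Å for C9-C3 at the transition state.

Bond orders are Wiberg bond orders in the IAO basis and charges are IAO charges, at B3LYP-D3(BJ)/def2-SVP. Which of the two new bonds has come further? The bond order of C8-C4 at the transition state, 0.29, is smaller than that of C9-C3, 0.64. In terms of progress, C8-C4 has made 33% of its change in bond order at the transition state, while C9-C3 has made 69% of its change in bond order. Along the path C8-C4 lags behind C9-C3.

Does an intermediate separate the two bond formations? The path runs in one stage, with a synchronicity of 0.64 at the transition state. Where between reactant and product does the transition state lie? The saddle point is central, and on average the two forming bonds stand at 51% of their change in bond order at the transition state.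

Which partner gives electrons on the way? The gap from the HOMO of partner A to the LUMO of partner B at B3LYP-D3(BJ)/def2-SVP, 4.6 eV, is smaller than the gap from the HOMO of partner B to the LUMO of partner A at B3LYP-D3(BJ)/def2-SVP, 5.5 eV. At the saddle point, partner A has given up 0.20 e of charge at the transition state, and partner B has taken up 0.20 e of charge at the transition state.

Now the energy. The level is ωB97X-D/def2-SVP//B3LYP-D3(BJ)/def2-SVP in the gas phase, the energies are given in electronic energy with zero-point energy and a barrier is counted from the separated molecules, unless something else is named. How high is the barrier? The calculation gives a barrier of 27.3 kcal/mol above the separated molecules, in electronic energy with zero-point energy at ωB97X-D/def2-SVP//B3LYP-D3(BJ)/def2-SVP in the gas phase.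

What does it cost to bend each partner into shape? The electronic distortion energy of partner B at B3LYP-D3(BJ)/def2-SVP in the gas phase, 23.1 kcal/mol, is smaller than that of partner A, 26.8 kcal/mol. The 26.8 kcal/mol of electronic energy to distort partner A, the 23.1 kcal/mol of electronic energy to distort partner B and the electronic interaction energy of -25.0 kcal/mol between them add up to the barrier of 24.9 kcal/mol in electronic energy above the separated molecules at B3LYP-D3(BJ)/def2-SVP in the gas phase.

Where does the step end? It ends at a reaction energy of -0.4 kcal/mol between the separate, relaxed molecules of the two sides, in electronic energy with zero-point energy at ωB97X-D/def2-SVP//B3LYP-D3(BJ)/def2-SVP in the gas phase.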